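`CN1C[CH2:5][C:4](=O)[CH2:1]C1=O`

The ketone carbon C4 stands between the methylene carbons C1 and C5 in the reaction `CN1C[CH2:5][C:4](=O)[CH2:1]C1=O>>CN(C[CH3:5])C(=O)[CH:1]=[C:4]=O`. The class of this step gathers steps that start from one molecule, drawn from two public data sets and recomputed alike, in each of which, as here, a carbon-hydrogen bond forms, a carbon-carbon bond breaks, a carbon-hydrogen bond breaks and a carbon-carbon single bond becomes a double bond. The class takes in which changing bonds share an atom and leaves out all else in a structure; in size the members go up to 10 non-hydrogen atoms. The reactant is a six-membered ring of one nitrogen and five carbons, with a methyl group on the nitrogen. Two ring carbons carry a carbonyl oxygen: C4 is the ketone carbon, and the other neighbour of C1 is the amide carbonyl carbon, which is bonded to the ring nitrogen. C1 bears two hydrogens, one of them H1. C5 also bears two hydrogens, and its other ring neighbour is a methylene carbon attached to the nitrogen. In the step, C1-H1 breaks and C5-H1 forms. C5-C4 breaks as well, and the ring opens between those two atoms. C1-C4 rises to a double bond. At the saddle point the reacting atoms C1, H1, C5 and C4 form a ring of four atoms. The product is an open-chain amide whose nitrogen bears a methyl and an ethyl group. C5, with three hydrogens, ends the ethyl group, and the acyl chain ends in a ketene unit, with one hydrogen on C1 and the oxygen on C4. Gas phase, electronic energies, barriers from the minimum at the reactant end of the path; the geometries come from B3LYP-D3(BJ)/def2-SVP. From B3LYP-D3(BJ)/def2-SVP to ωB97M-V/def2-TZVP this step's barrier goes from 85.2 kcal/mol to 88.3 kcal/mol: by +3.1 kcal/mol. That move has a median of +2.7 kcal/mol in its class (309 steps computed alike) and runs from +0.1 kcal/mol to +5.4 kcal/mol in eight of ten: this step lies inside that span. A next step of this class computed alike: its barrier at B3LYP-D3(BJ)/def2-SVP plus the class's median, give or take 2.7 kcal/mol, is what to expect at ωB97M-V/def2-TZVP: it held in eight of ten or more of these steps. Left as it stands, this step's 85.2 kcal/mol at B3LYP-D3(BJ)/def2-SVP lies 3.1 kcal/mol from its barrier at ωB97M-V/def2-TZVP; with the median added the sum reads 87.9 kcal/mol and misses by 0.4 kcal/mol: within the allowance. This step is itself among the 309 steps counted.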